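Student: What happens, bond by bond, when this ring comes apart?

Tutor: Let us start from the drawing, `C[C:6]1(C)[C:2](C(F)(F)F)=[CH:4][CH2:9][S:5]1(=O)=O>>C[C:6](C)=[C:2](C(F)(F)F)[CH:4]=[CH2:9].O=[S:5]=O`. The ring has five atoms. S5 carries two oxygens and is bonded to C6 and to C9. C6 bears two methyl groups, C9 is a methylene with two hydrogens, and C2, next to C6, bears the trifluoromethyl group and is drawn double-bonded to C4, which carries one hydrogen. So the two carbons held by the sulfur are substituted differently: one has two methyl groups, the other has only hydrogens.

As drawn, from left to right, this step is a cheletropic loss of sulfur dioxide from a 3-sulfolene to a diene.

Reading the two sides against each other, C6-S5 and C9-S5 break, and the sulfur leaves with its two oxygens. On the carbon side, C6-C2 rises to a double bond, C4-C9 rises to a double bond, and C2-C4 drops to a single bond. That leaves some open questions. With two such different ends, does one carbon-sulfur bond part ahead of the other? How far along are they at the transition state? And how high is the climb?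

One convention comes in here: by bond order is meant the Wiberg bond order in the IAO basis, by charge the IAO charge, at B3LYP-D3(BJ)/def2-SVP. Begin with the lengths. The reactant has C6-S5 at 1.89 Å at the reactant end of the path and C9-S5 at 1.84 Å. The saddle point shows C6-S5 at 2.39 Å and C9-S5 at 2.37 Å at the transition state. Its bonds to sulfur have a bond order of 0.29 for C6-S5 and a bond order of 0.31 for C9-S5. As for the sequence, along the path C6-S5 and C9-S5 change together, and C6-S5 and C9-S5 are about equally far along at the transition state. Counted as progress, on average the two breaking bonds stand at 60% of their change in bond order at the transition state. This is a central transition state. Along the path the bonds change in one stage.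

What about the motion that carries the molecule across the saddle point? The calculation finds a single imaginary frequency of 284i cm-1, and of the stretching of the two breaking bonds in the imaginary mode, C6-S5 makes up 38%.

And what happens to the charge on the sulfur as it lets go of both carbons? The reactant has a charge of 1.88 e on S5 at the reactant end of the path, and the saddle point has a charge of 1.48 e on S5 at the transition state.

Now the climb. The setting, unless another is named: electronic energy, ωB97M-V/def2-TZVP//B3LYP-D3(BJ)/def2-SVP, the gas phase, with a barrier measured from the minimum at the reactant end of the path. For this step the calculation gives a barrier of 37.5 kcal/mol above the minimum at the reactant end of the path, in electronic energy at ωB97M-V/def2-TZVP//B3LYP-D3(BJ)/def2-SVP in the gas phase.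

Where does the step end? It ends with a reaction energy that comes to 14.4 kcal/mol between the minima at the two ends of the path, in electronic energy at ωB97M-V/def2-TZVP//B3LYP-D3(BJ)/def2-SVP in the gas phase.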